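How does this bridged lactone give up carbon dioxide, and how high is the climb on the way?

Start with what sits where in the reaction as drawn: `COC(=O)[C:9]1=[CH:8][C@H:4]2[C@H](C)[C@H](Cl)[C@@H:6]1[O:1][C:3]2=O>>COC(=O)[C:9]1=[CH:6][C@@H](Cl)[C@@H](C)[CH:4]=[CH:8]1.O=[C:3]=[O:1]`. C9 carries the ester group and is double-bonded to C8. C6 bears the ring oxygen O1, and it is joined to C9 and to the carbon with the chlorine. C4 bears the carbonyl carbon C3, and it is joined to C8 and to the carbon with the methyl group. O1 and C3 are bonded to each other, so the lactone bridge spans C6 and C4.

As drawn, two bonds break, C4-C3 and C6-O1. O1-C3 rises to a double bond, and so do C4-C8 and C9-C6, while C8-C9 drops to a single bond.

The step drawn here, read from left to right, is a retro-Diels-Alder loss of carbon dioxide from the bicyclic adduct of a 2-pyrone and an alkene.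

Here is what a forecaster expected from the structures alone. The forecaster pictured one event with no intermediate, and it expected a path of one stage. Stretching C6-O1 should build an allylic arrangement beside the C8-C9 double bond. The oxygen end should carry partial negative charge. C4-C3 was thought to have less to gain from partial cleavage. From this the forecaster expected the carbon-oxygen bond to run ahead of the carbon-carbon bond. The forecaster reasoned that a strongly exothermic step should have a central transition state. The forecaster reasoned that the ester group on C9 would pull density from the developing diene and slightly raise the barrier. It reasoned that lactones of this type should need considerable thermal energy.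

Now we walk the path. What follows is electronic energy at B3LYP-D3(BJ)/def2-SVP in the gas phase wherever nothing else is named, with each barrier counted from the minimum at the reactant end of the path. Also, by bond order is meant the Wiberg bond order in the IAO basis, by charge the IAO charge.

Take the two bonds that break, C4-C3 and C6-O1: at 1% of the stretch of the path in which the bonds change the electronic energy at B3LYP-D3(BJ)/def2-SVP in the gas phase is 7.9 kcal/mol above the minimum at the reactant end of the path, with C4-C3 at 1.54 Å (bond order 0.91), C6-O1 at 1.58 Å (0.84).

Where does the transition state lie? The transition state lies at 52% of the stretch of the path in which the bonds change. On its position, the blind forecast that the transition state would be central holds: the two breaking bonds have made 56% of their change in bond order at the transition state, on average: by that measure (under 40% early, over 60% late) it is central; where it lies on the way, in per cent of the stretch, is another measure. The blind forecast that the path would run in one stage holds: the path has a single stage.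

How high is that transition state? The calculation gives a barrier of 40.1 kcal/mol in electronic energy above the minimum at the reactant end of the path at ωB97M-V/def2-TZVP//B3LYP-D3(BJ)/def2-SVP in the gas phase. The path's own energies give a barrier of 33.3 kcal/mol in electronic energy above the minimum at the reactant end of the path at B3LYP-D3(BJ)/def2-SVP in the gas phase. The blind forecast of 31.0 kcal/mol for the barrier in electronic energy above the minimum at the reactant end of the path at B3LYP-D3(BJ)/def2-SVP in the gas phase was 2.3 kcal/mol too low.

Do C4-C3 and C6-O1 change together or one after the other? C6-O1 is half changed at 40% of the stretch of the path in which the bonds change, and C4-C3 is half changed at 55% of that stretch. At the transition state, C6-O1 is further along than C4-C3. The blind forecast that C6-O1 would change before C4-C3 along the path has the numbers leaning for it: they put C6-O1 ahead, though not by enough on every measure for a firm call.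

Now return to C4-C3 and C6-O1 beyond the transition state: at 77% of the stretch of the path in which the bonds change the electronic energy at B3LYP-D3(BJ)/def2-SVP in the gas phase is 24.0 kcal/mol above the minimum at the reactant end of the path, with C4-C3 at 2.16 Å (bond order 0.19), C6-O1 at 2.28 Å (0.08).

At 77% of that stretch the path is not yet at its end: the energy there lies 36.8 kcal/mol above the minimum at the product end of the path. The step has a reaction energy of -12.8 kcal/mol in electronic energy between the minima at the two ends of the path at B3LYP-D3(BJ)/def2-SVP in the gas phase.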